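`[CH:1]#[N+:2][CH2-:6].CN(C)C(=O)[C:3]1=[CH:7]CCC1`

We have two bonds to make, C1-C3 and C6-C7, so let us put the whole step on the board: `[CH:1]#[N+:2][CH2-:6].CN(C)C(=O)[C:3]1=[CH:7]CCC1>>CN(C)C(=O)[C@:3]12CCC[C@H:7]1[CH2:6][N:2]=[CH:1]2`.

On the left, C1 carries one hydrogen and is triple-bonded to N2, which bears the formal plus charge. N2 is joined to C6, the methylene end, with the formal minus charge. In the other molecule, C3 and C7 are the two doubly bonded carbons of a five-membered ring, and C3 also carries the dimethylamide group. Of the bonds already there, C3-C7 drops to a single bond and C1-N2 drops from a triple to a double bond. Once C1 is joined to C3 and C6 to C7, a new five-membered ring runs through C3, C1, N2, C6 and C7, and it shares the C3-C7 edge with the old ring. As drawn, from left to right, this step is a 1,3-dipolar cycloaddition of a nitrile ylide to an alkene.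

We take the saddle point and the minima on both sides as optimised at B3LYP-D3(BJ)/def2-SVP. Every other level we look at is a single point on those structures. Two questions are now open on the board. How high is the barrier of this step, and how far does that number differ from level to level? And what reaction energy does each level give?

A word on terms: the setting, unless another is named: electronic energy, B3LYP-D3(BJ)/def2-SVP, the gas phase, with a barrier measured from the separated molecules. Our starting number is a 3.4 kcal/mol barrier in electronic energy above the separated molecules at B3LYP-D3(BJ)/def2-SVP in the gas phase. Beside it we write a 2.4 kcal/mol barrier in electronic energy above the separated molecules at B3LYP-D3(BJ)/6-31G(d)//B3LYP-D3(BJ)/def2-SVP in the gas phase. Moving along the board, the calculation gives a 4.4 kcal/mol barrier in electronic energy above the separated molecules at PBE0-D3(BJ)/def2-TZVP//B3LYP-D3(BJ)/def2-SVP in the gas phase. The remaining entry is an 8.1 kcal/mol barrier in electronic energy above the separated molecules at ωB97X-D/def2-TZVP//B3LYP-D3(BJ)/def2-SVP in the gas phase.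

Now for the far end of the path, where C1-C3 and C6-C7 are complete. At the geometry's own level we have a reaction energy of -68.8 kcal/mol in electronic energy between the separate, relaxed molecules of the two sides at B3LYP-D3(BJ)/def2-SVP in the gas phase. Beside it stands a reaction energy of -71.6 kcal/mol in electronic energy between the separate, relaxed molecules of the two sides at B3LYP-D3(BJ)/6-31G(d)//B3LYP-D3(BJ)/def2-SVP in the gas phase. The third entry is a reaction energy of -74.6 kcal/mol in electronic energy between the separate, relaxed molecules of the two sides at PBE0-D3(BJ)/def2-TZVP//B3LYP-D3(BJ)/def2-SVP in the gas phase. The fourth is a reaction energy of -72.9 kcal/mol in electronic energy between the separate, relaxed molecules of the two sides at ωB97X-D/def2-TZVP//B3LYP-D3(BJ)/def2-SVP in the gas phase.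

How far apart do the barriers stand? Going from B3LYP-D3(BJ)/def2-SVP to B3LYP-D3(BJ)/6-31G(d)//B3LYP-D3(BJ)/def2-SVP, in electronic energy in the gas phase, moves the barrier, counted from the separated molecules, by 1.0 kcal/mol: the two values count as about the same. In the same way, going from B3LYP-D3(BJ)/def2-SVP to PBE0-D3(BJ)/def2-TZVP//B3LYP-D3(BJ)/def2-SVP, in electronic energy in the gas phase, moves the barrier, counted from the separated molecules, by 1.0 kcal/mol: the two values count as about the same. And for the remaining level on the board, going from B3LYP-D3(BJ)/def2-SVP to ωB97X-D/def2-TZVP//B3LYP-D3(BJ)/def2-SVP, in electronic energy in the gas phase, raises the barrier, counted from the separated molecules, by 4.7 kcal/mol.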